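`C=C/[CH:1]=[CH:5]\[CH:8]=[CH:6]/[CH2:9]C(C)(C)C>>C=C[CH2:1]/[CH:5]=[CH:8]\[CH:6]=[CH:9]\C(C)(C)C`

`C=C/[CH:1]=[CH:5]\[CH:8]=[CH:6]/[CH2:9]c1ccc(F)cc1>>C=C[CH2:1]/[CH:5]=[CH:8]\[CH:6]=[CH:9]\c1ccc(F)cc1`

The two reactions drawn here belong to one class: read from left to right, each is a [1,5]-sigmatropic hydrogen shift.

Same skeleton in the tert-butyl member and the 4-fluorophenyl member: an open chain of seven carbons with three conjugated double bonds in a row, ending in a saturated carbon, C9. Along the reacting stretch, a vinyl group sits on C1, C1-C5 is double, C5-C8 is single, C8-C6 is double and C6-C9 is single. C9 carries H9.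

The bond changes are the same in both reactions. H9-C9 breaks and H9-C1 forms in the same step, so H9 ends up on C1, at the other end of the five-carbon stretch. C5-C1 drops to a single bond and C8-C5 rises to a double bond. C6-C8 drops to a single bond and C9-C6 rises to a double bond.

The one change between the members is the group on C9: a tert-butyl group in the tert-butyl member, a 4-fluorophenyl ring in the 4-fluorophenyl member. It sits directly on a reacting atom, the carbon whose bond to H9 breaks, and it stays attached to C9 in the product.

Each product has C1 as a methylene carrying the vinyl group, and a conjugated diene from C5 to C9, with the group on its C9 end.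

The numbers compared are electronic energies in the gas phase; two barriers that lie 1.0 kcal/mol or less apart count as too close to call; the energies at both levels rest on the geometries optimised at B3LYP-D3(BJ)/def2-SVP; both members' barriers are counted from the reactant at its lowest located minimum.

At B3LYP-D3(BJ)/def2-SVP the barrier is 40.2 kcal/mol for the tert-butyl member and 35.9 kcal/mol for the 4-fluorophenyl member: the two lie 4.3 kcal/mol apart, and the 4-fluorophenyl member has the lower barrier.

At ωB97M-V/def2-TZVP the calculation gives 42.2 kcal/mol for the tert-butyl member and 39.0 kcal/mol for the 4-fluorophenyl member; the gap is 3.2 kcal/mol, and the lower barrier is the 4-fluorophenyl member's.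

From B3LYP-D3(BJ)/def2-SVP to ωB97M-V/def2-TZVP the tert-butyl member's barrier moves by +2.0 kcal/mol and the 4-fluorophenyl member's by +3.1 kcal/mol: the gap (the 4-fluorophenyl member's barrier less the tert-butyl member's) goes from -4.3 kcal/mol to -3.2 kcal/mol and so moves by 1.1 kcal/mol.

Over 155 counted pairs, made of 114 reactions of this class, by size, the median move is 2.5 kcal/mol for a barrier and 0.6 kcal/mol for a gap, and eight gaps of ten move by 0.9 kcal/mol or less; 61 of the pairs have a gap that is called at B3LYP-D3(BJ)/def2-SVP: at ωB97M-V/def2-TZVP the order is kept in 45 of these, turned round in none and too close to call in 16; the count takes in this pair too.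

As for a further pair of this class, the estimate of the gap at ωB97M-V/def2-TZVP is the gap at B3LYP-D3(BJ)/def2-SVP, to within 0.9 kcal/mol in eight cases of ten; a barrier by itself moves by 2.5 kcal/mol in the median, at least twice as far as a gap (0.6 kcal/mol); how true either level is lies outside these numbers.

This pair's own move of the gap, 1.1 kcal/mol, lies beyond the 0.9 kcal/mol that covers eight cases of ten; and the order stands: the lower barrier is the 4-fluorophenyl member's at B3LYP-D3(BJ)/def2-SVP and at ωB97M-V/def2-TZVP.

How often such an estimate holds was counted on some computed cases of the class; for further cases it may hold less often.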